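`C[N-:9][N+:7]#[C:2]c1ccc(F)cc1.CCO[C:5]#[CH:6]`

Note to self on this pair. What stays the same: the fluorophenyl molecule `C[N-:9][N+:7]#[C:2]c1ccc(F)cc1`, with the fluorophenyl ring on C2, the methyl group on N9 and N7 linking the two, and a terminal alkyne whose C6 bears the hydrogen and whose C5 bears the group. The reaction as drawn for the ethoxy member is `C[N-:9][N+:7]#[C:2]c1ccc(F)cc1.CCO[C:5]#[CH:6]>>CCO[c:5]1[n:9](C)[n:7][c:2](-c2ccc(F)cc2)[cH:6]1`. Two bonds form, C2-C6 and N9-C5, and a ring of five atoms closes from C2, N7, N9, C5 and C6.

What changes is the group on C5 and nothing else. The ethoxy alkyne is `[CH:6]#[C:5]OCC`, with oxygen bonded straight to C5. The methoxymethyl alkyne is `[CH:6]#[C:5]COC`, with a methylene carbon between C5 and the oxygen. C5 is an atom that gains a bond, N9-C5, and in both alkynes the varied group is attached right at that atom.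

Open points. How high is the barrier in each member? What does swapping the group do at N9-C5, the bond on the substituted carbon? Does anything reach C2-C6, at the other alkyne carbon? Where does each reaction end?

Energies now. What follows is electronic energy at ωB97M-V/def2-TZVP on geometries from B3LYP-D3(BJ)/def2-SVP in the gas phase wherever nothing else is named, with each barrier counted from the separated molecules. For the change of group, going from the methoxymethyl member to the ethoxy member raises the barrier in electronic energy above the separated molecules at ωB97M-V/def2-TZVP//B3LYP-D3(BJ)/def2-SVP in the gas phase by 3.4 kcal/mol, from 5.3 kcal/mol to 8.7 kcal/mol.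

Next, the two saddle points, and where on the path each one stands. The bond orders are of Wiberg's kind, in the IAO basis, at B3LYP-D3(BJ)/def2-SVP. The transition state is early in both members.

The group stands on C5. The bond to ask about next is N9-C5, between that carbon and the methylated nitrogen. N9-C5 at the transition state of the ethoxy member, 2.56 Å, is longer than that bond at the transition state of the methoxymethyl member, 2.48 Å.

Now the other new bond, at the other end of the alkyne. C6 carries hydrogen and C2 the fluorophenyl ring in both members. Comparing the pair on that bond and on bond progress, the two members are about the same in the C2-C6 distance, the share of its change in bond order that C2-C6 has made and the share of its change in bond order that N9-C5 has made, all at the transition state.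

Then where the step ends. Each member closes to its own ring, the ethoxy product `CCO[c:5]1[cH:6][c:2](-c2ccc(F)cc2)[n:7][n:9]1C` and the methoxymethyl product `COC[c:5]1[cH:6][c:2](-c2ccc(F)cc2)[n:7][n:9]1C`, with the varied group still on C5. For the two reaction energies, the reaction energy in electronic energy between the separate, relaxed molecules of the two sides at ωB97M-V/def2-TZVP//B3LYP-D3(BJ)/def2-SVP in the gas phase for the ethoxy member, -122.9 kcal/mol, is lower than that for the methoxymethyl member, -116.9 kcal/mol.

A second pair of barriers belongs in these notes: the barrier in electronic energy above the separated molecules at B3LYP-D3(BJ)/def2-SVP in the gas phase for the methoxymethyl member, 1.8 kcal/mol, is lower than that for the ethoxy member, 3.8 kcal/mol.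

How do the barrier and the N9-C5 distance at the transition state go in this pair?

In this pair the lower barrier in electronic energy above the separated molecules at ωB97M-V/def2-TZVP//B3LYP-D3(BJ)/def2-SVP in the gas phase goes with the shorter N9-C5 distance at the transition state.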